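`CC(C)(C)[C:2](/[CH:6]=[N:7]/C)=[N+:8]=[N-:9]`

The tert-butyl group sits on C2, and C2 also carries the diazo unit: N8, with its formal positive charge, is bound to C2, and N9, with its formal negative charge, stands at the end. Next to C2 stands C6, which bears one hydrogen and is doubly bound to N7. N7 carries a methyl group.

The reaction as drawn is `CC(C)(C)[C:2](/[CH:6]=[N:7]/C)=[N+:8]=[N-:9]>>CC(C)(C)[c:2]1[cH:6][n:7](C)[n:9][n:8]1`.

The step drawn here, read from left to right, is a ring closure of an alpha-diazoimine to a 1,2,3-triazole.

The right-hand side is a five-membered ring, with the tert-butyl group and the methyl group still in place. One bond forms as drawn: N7-N9 closes the ring. C6-C2 gains double-bond character, and N7-C6 and C2-N8 each drop to a single bond.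

The saddle point and the minima on both sides were optimised at B3LYP-D3(BJ)/def2-SVP in gas phase. Every other level below is a single point on those geometries. How high is the barrier at the geometry's own level, what is the energy of the whole step there, and how far do these numbers differ from level to level?

Unless something else is named, an energy here is an electronic energy at B3LYP-D3(BJ)/def2-SVP in the gas phase, and a barrier is counted from the reactant at its lowest located minimum. The step has to pass a 10.1 kcal/mol barrier in electronic energy above the reactant at its lowest located minimum at B3LYP-D3(BJ)/def2-SVP in the gas phase. The ring closure comes with a -23.2 kcal/mol reaction energy in electronic energy between the separate, relaxed molecules of the two sides at B3LYP-D3(BJ)/def2-SVP in the gas phase.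

Start with the basis set. What barrier comes from B3LYP-D3(BJ)/6-31G(d), where the basis set is the one thing exchanged? On the same geometries the calculation gives a 9.5 kcal/mol barrier in electronic energy above the reactant at its lowest located minimum at B3LYP-D3(BJ)/6-31G(d)//B3LYP-D3(BJ)/def2-SVP in the gas phase. Going from B3LYP-D3(BJ)/def2-SVP to B3LYP-D3(BJ)/6-31G(d)//B3LYP-D3(BJ)/def2-SVP, in electronic energy in the gas phase, moves the barrier, counted from the reactant at its lowest located minimum, by 0.5 kcal/mol, which counts as about the same. For the whole step there stands a -23.4 kcal/mol reaction energy in electronic energy between the separate, relaxed molecules of the two sides at B3LYP-D3(BJ)/6-31G(d)//B3LYP-D3(BJ)/def2-SVP in the gas phase.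

What of B3LYP/6-31G(d), with that basis set and the dispersion term left out? Here the step costs a 9.2 kcal/mol barrier in electronic energy above the reactant at its lowest located minimum at B3LYP/6-31G(d)//B3LYP-D3(BJ)/def2-SVP in the gas phase. Going from B3LYP-D3(BJ)/def2-SVP to B3LYP/6-31G(d)//B3LYP-D3(BJ)/def2-SVP, in electronic energy in the gas phase, moves the barrier, counted from the reactant at its lowest located minimum, by 0.9 kcal/mol, which counts as about the same. The ring closure then comes with a -23.9 kcal/mol reaction energy in electronic energy between the separate, relaxed molecules of the two sides at B3LYP/6-31G(d)//B3LYP-D3(BJ)/def2-SVP in the gas phase.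

Now another functional, with the basis set kept: what does M06-2X/6-31G(d) give for this saddle point? The climb comes out as a 12.4 kcal/mol barrier in electronic energy above the reactant at its lowest located minimum at M06-2X/6-31G(d)//B3LYP-D3(BJ)/def2-SVP in the gas phase. Going from B3LYP-D3(BJ)/def2-SVP to M06-2X/6-31G(d)//B3LYP-D3(BJ)/def2-SVP, in electronic energy in the gas phase, raises the barrier, counted from the reactant at its lowest located minimum, by 2.4 kcal/mol. Beside it stands a -28.4 kcal/mol reaction energy in electronic energy between the separate, relaxed molecules of the two sides at M06-2X/6-31G(d)//B3LYP-D3(BJ)/def2-SVP in the gas phase.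

What are the two numbers of the last level, M06-2X/6-311+G(d,p), with one more basis set? The saddle point costs a 12.5 kcal/mol barrier in electronic energy above the reactant at its lowest located minimum at M06-2X/6-311+G(d,p)//B3LYP-D3(BJ)/def2-SVP in the gas phase. Going from B3LYP-D3(BJ)/def2-SVP to M06-2X/6-311+G(d,p)//B3LYP-D3(BJ)/def2-SVP, in electronic energy in the gas phase, raises the barrier, counted from the reactant at its lowest located minimum, by 2.5 kcal/mol. For the whole step, finally, there stands a -27.1 kcal/mol reaction energy in electronic energy between the separate, relaxed molecules of the two sides at M06-2X/6-311+G(d,p)//B3LYP-D3(BJ)/def2-SVP in the gas phase.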